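Let us begin with the bonds that have to be made and broken, and you can read them off this reaction: `O=[C:1]([N:8]=[N+:5]=[N-:7])[c:9]1cccc(-c2ccoc2)c1>>[N:7]#[N:5].O=[C:1]=[N:8][c:9]1cccc(-c2ccoc2)c1`. As drawn, from left to right, this step is a Curtius rearrangement. One bond forms, C9-N8, and two break, C9-C1 and N8-N5. What are you looking at on the left? The reactant `[N-:7]=[N+:5]=[N:8][C:1](=O)[c:9]1cccc(-c2ccoc2)c1` is an acyl azide. Its carbonyl carbon C1 carries three partners: the oxygen by a double bond, the ring carbon C9, and N8, the inner nitrogen of the azide chain. That chain runs from N8 through N5 to N7, with double bonds drawn along it, a formal plus charge on N5 and a formal minus charge on N7. And what sits at C9? It belongs to a six-membered benzene ring. The position meta to C9 bears a furan ring, five atoms with one oxygen, joined through a ring carbon that has no bond to that oxygen.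

Now take the changes in turn. N8-N5 breaks, and N5 and N7 leave as dinitrogen, `[N:7]#[N:5]`: N5-N7, drawn double in the azide, is a triple bond there, and both formal charges are gone. C9-C1 breaks and C9-N8 forms in the same step. What is new on the right? You have the isocyanate `O=[C:1]=[N:8][c:9]1cccc(-c2ccoc2)c1`: C1-N8 rises to a double bond, C1 now bears two double bonds, one to oxygen and one to N8, and N8 bears C1 and C9. The benzene ring and the furan ring are drawn alike on both sides.

On geometries from B3LYP-D3(BJ)/def2-SVP throughout: electronic energies in the gas phase, with barriers from the reactant at its lowest located minimum. +0.5 kcal/mol: by so much this step's barrier moves from B3LYP/def2-SVP, 40.6 kcal/mol, to B3LYP-D3(BJ)/def2-SVP, 41.1 kcal/mol. In its class, 211 steps computed alike, the same change comes to +0.3 kcal/mol in the median and to between -0.2 kcal/mol and +0.6 kcal/mol in eight of ten: this step lies inside that span. The class's median move, +0.3 kcal/mol, is small: what counts on a next step of this class computed alike is the allowance: the barrier at B3LYP/def2-SVP with the median added came within 0.5 kcal/mol of the barrier at B3LYP-D3(BJ)/def2-SVP in eight of ten or more of these steps. This step's own sum, 40.9 kcal/mol, misses its barrier at B3LYP-D3(BJ)/def2-SVP by 0.2 kcal/mol: within the allowance; with nothing added the two barriers lie 0.5 kcal/mol apart; this step is one of the 211 steps counted. B3LYP-D3(BJ)/def2-SVP puts this step's barrier too high: on the same geometries ωB97M-V/def2-TZVP gives 31.9 kcal/mol.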